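B: How high is the barrier of this step, and what is the energy balance between its two sides?

A: Start from the reaction as drawn: `[CH:9](CN(c1cc(C)c(c[c:5]1)/N=C(/Nc1cc(Cl)c(cc1OC)OC)S)C(c1ccco1)=O)=[CH2:2]>>O(c1c(Cl)cc(c(c1)OC)N/C(=N/c1c[c:5]2[C@@H:9](CN(C(c3ccco3)=O)c2cc1C)[CH2:2])S)C`

B: Which bonds change?

A: C9-C5 forms. C5 is the radical carbon of the aryl ring, and C9 is the inner carbon of the allyl double bond. C2-C9 becomes a single bond, and in the product C2 is a methylene radical carbon.

B: What links the two reacting carbons?

A: The ring carbon beside C5 carries an amide nitrogen. That nitrogen bears a methylene group joined to C9, and its acyl group carries a furan ring.

Read left to right, the step is a five-membered ring closure by an aryl radical onto an allyl group.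

B: Two questions about the transition state, then. How far apart are C9 and C5 there, and how long is C2-C9 at that point?

A: The transition state has a C9-C5 separation of 2.31 Å in the transition structure and C2-C9 measuring 1.34 Å in the transition structure. Beside these stands C2-C9 measuring 1.32 Å in the path's first minimum. The calculation also has C9-C5 measuring 1.52 Å at the path's product end, next to C2-C9 measuring 1.48 Å at the end of the path.

B: Now the energies. What is their basis?

A: For everything that comes next, barriers count from the reactant-side minimum, in gas-phase electronic energy. The energies and geometries were produced by OrbMol v2, a neural network potential.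

B: How high is it, then?

A: The ring closure has a barrier that comes to 2.7 kcal/mol. A single starting conformer lies behind the barrier.

B: And the balance between the two sides?

A: The calculation puts the step at a reaction energy of -34.5 kcal/mol from start to end of the path. The potential stands in for ωB97M-V/def2-TZVPD.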